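In `CCC(=O)[N-:8][N+:5](C)=[CH2:9].CS[C:1]#[C:2]C>>CCC(=O)[N:8]1[N:5](C)[CH2:9][C:1](SC)=[C:2]1C`, N8 carries the propanoyl group and a formal negative charge, N5 carries a methyl group and a formal positive charge, and C9 is a methylene end, doubly bonded to N5. In the second molecule, C1 bears the methylthio group and C2 a methyl group, and these two carbons share a triple bond. As drawn, from left to right, this step is a 1,3-dipolar cycloaddition of an azomethine imine to an alkyne. Two bonds form, C9-C1 and N8-C2, and they close a five-membered ring of N8, N5, C9, C1 and C2. C9-N5 drops to a single bond, and C1-C2 stands as a double bond in the product.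

The saddle point of this step and the minima on both sides were optimised at B3LYP-D3(BJ)/def2-SVP, and every other level here is a single point on those geometries. How high is the barrier at each level? How far apart do the levels place it? Unless something else is named, an energy here is an electronic energy at B3LYP-D3(BJ)/def2-SVP in the gas phase, and a barrier is counted from the separated molecules.

Two of the other levels share a functional and differ in basis set. Going from B3LYP-D3(BJ)/def2-SVP to M06-2X/6-311+G(d,p)//B3LYP-D3(BJ)/def2-SVP, in electronic energy in the gas phase, raises the barrier, counted from the separated molecules, by 4.1 kcal/mol. With the second basis set, going from B3LYP-D3(BJ)/def2-SVP to M06-2X/def2-TZVP//B3LYP-D3(BJ)/def2-SVP, in electronic energy in the gas phase, raises the barrier, counted from the separated molecules, by 6.1 kcal/mol. Three further levels each have a functional of their own, and they come in turn. Going from B3LYP-D3(BJ)/def2-SVP to PBE0-D3(BJ)/def2-SVP//B3LYP-D3(BJ)/def2-SVP, in electronic energy in the gas phase, moves the barrier, counted from the separated molecules, by 0.7 kcal/mol, which counts as about the same. Next, going from B3LYP-D3(BJ)/def2-SVP to ωB97M-V/def2-TZVP//B3LYP-D3(BJ)/def2-SVP, in electronic energy in the gas phase, raises the barrier, counted from the separated molecules, by 4.9 kcal/mol. Then, going from B3LYP-D3(BJ)/def2-SVP to ωB97X-D/def2-SVP//B3LYP-D3(BJ)/def2-SVP, in electronic energy in the gas phase, raises the barrier, counted from the separated molecules, by 3.2 kcal/mol.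

Now the barriers themselves, level by level in the same order. Keeping the structures of the saddle point and of the minima on both sides as B3LYP-D3(BJ)/def2-SVP gave them, the barrier in electronic energy above the separated molecules in the gas phase is 6.9 kcal/mol at B3LYP-D3(BJ)/def2-SVP, 11.0 kcal/mol at M06-2X/6-311+G(d,p), 13.0 kcal/mol at M06-2X/def2-TZVP, 6.2 kcal/mol at PBE0-D3(BJ)/def2-SVP, 11.8 kcal/mol at ωB97M-V/def2-TZVP and 10.1 kcal/mol at ωB97X-D/def2-SVP.

What separates the two sides of the step at each level? The calculation finds a reaction energy between the separate, relaxed molecules of the two sides, in electronic energy at B3LYP-D3(BJ)/def2-SVP in the gas phase that comes to -64.3 kcal/mol. Beside it stand a reaction energy between the separate, relaxed molecules of the two sides, in electronic energy at M06-2X/6-311+G(d,p)//B3LYP-D3(BJ)/def2-SVP in the gas phase that comes to -62.5 kcal/mol and a reaction energy between the separate, relaxed molecules of the two sides, in electronic energy at M06-2X/def2-TZVP//B3LYP-D3(BJ)/def2-SVP in the gas phase that comes to -59.3 kcal/mol. The remaining levels supply a reaction energy between the separate, relaxed molecules of the two sides, in electronic energy at PBE0-D3(BJ)/def2-SVP//B3LYP-D3(BJ)/def2-SVP in the gas phase that comes to -73.2 kcal/mol and a reaction energy between the separate, relaxed molecules of the two sides, in electronic energy at ωB97M-V/def2-TZVP//B3LYP-D3(BJ)/def2-SVP in the gas phase that comes to -63.4 kcal/mol. Then comes a reaction energy between the separate, relaxed molecules of the two sides, in electronic energy at ωB97X-D/def2-SVP//B3LYP-D3(BJ)/def2-SVP in the gas phase that comes to -70.8 kcal/mol.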